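Student: What happens to a computed barrier on the way from electronic energy to free energy, and what do two different reactions show side by side?

Tutor: Let us begin with the bonds that form or break, read straight off the drawings.

`Oc1c[cH:8][nH:10][c:7]1[NH2:15]>>OC1=C[CH-:8][NH2+:10][C:7]1=[NH:15]` is the first reaction. One bond breaks and one bond forms. N15-H15 breaks, and N10-H15 forms. The hydrogen H15 leaves the amino nitrogen N15 and ends on the ring nitrogen N10. Between these two nitrogens stands the carbon C7, which is bonded to both. N15-C7 rises to a double bond.

Now the molecule itself. The reactant `[NH2:15][c:7]1[nH:10][cH:8]cc1O` is a ring of five atoms, four carbons and one nitrogen. The ring nitrogen N10 bears a hydrogen of its own. C7, next to it, bears the amino group, and the ring carbon on the other side of C7 bears a hydroxyl group. C8 is the ring carbon on the other side of N10 and carries one hydrogen. In the product `[NH:15]=[C:7]1[NH2+:10][CH-:8]C=C1O` the ring is still there and the hydroxyl group is untouched. What is new at the end? N10 now holds two hydrogens and a positive formal charge, C8 holds a negative formal charge, and N15 is an imine nitrogen with one hydrogen, outside the ring. At the transition state four of the five named atoms form a ring, and a bond that changes lies outside it.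

`C=[C:12](/[CH:2]=[N:9]/N)[CH2:14][CH3:3]>>[CH2:3]=[CH2:14].C=[C:12]=[CH:2][NH:9]N` is the second reaction. One bond forms and two bonds break. N9-H3 forms, C3-H3 breaks, and C14-C12 breaks. Three bonds change their order in the drawing. C14-C3 rises to a double bond, C12-C2 rises to a double bond, and C2-N9 drops to a single bond.

The reactant `C=[C:12](/[CH:2]=[N:9]/N)[CH2:14][CH3:3]` is an open chain. C12 has three carbon neighbours: a terminal methylene group joined by a double bond, the ethyl group made of C14 and C3, and C2. C2 is doubly bonded to N9, and N9 bears an amino group. H3 is one of the hydrogens on C3, the end of the ethyl group. At the end there are two molecules. `[CH2:3]=[CH2:14]` is ethene, built from C3 and C14. `C=[C:12]=[CH:2][NH:9]N` keeps the rest: C12 now holds two double bonds, one to the methylene group and one to C2, and N9 holds the former H3 beside its amino group. At the transition state the reacting atoms form a ring of six atoms.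

Where are the two alike, going by the drawings? In both, a hydrogen ends on a nitrogen that did not hold it at the start, and a double bond appears where a single bond stood. Where do they part? In the first reaction the hydrogen comes from a nitrogen, in the second from a carbon. The first reaction leaves every bond between heavy atoms in place; the second breaks a carbon-carbon bond. The first reaction starts and ends with a ring, while the second deals in open chains throughout. The product of the first reaction is drawn with two formal charges, and the products of the second are drawn with none. The two share no molecule, and the drawings differ in many places. Counting molecules and hydrogens, the second reaction turns one molecule into two, the first reaction one into one; in both a hydrogen is among the atoms whose bonds form or break.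

Next come the barriers.

Each barrier is counted from the minimum at the reactant end of the path; all stand at ωB97M-V/def2-TZVP on geometries from B3LYP-D3(BJ)/def2-SVP in the gas phase. Zero-point and thermal terms come from the frequencies at B3LYP-D3(BJ)/def2-SVP, at 298.15 K. From electronic energy to free energy, the first reaction's barrier in kcal/mol reads 81.5, 77.4 (zero-point energy added), 77.1 (enthalpy), 77.7 (free energy, harmonic, 1 atm), 77.7 (free energy, low modes after Grimme, 1 M). For the second reaction, in kcal/mol: 78.9 in electronic energy, 75.2 with zero-point energy, 75.2 as an enthalpy, 75.2 as a free energy (harmonic, 1 atm), 75.3 as a free energy (low modes after Grimme, 1 M).

What does the zero-point energy do to each barrier? In the calculation, adding zero-point energy moves the first reaction's barrier by -4.1 kcal/mol and the second's by -3.7 kcal/mol: about the same step in both. And the step from enthalpy to free energy? Here going from enthalpy to free energy (harmonic, 1 atm) moves the first reaction's barrier by +0.6 kcal/mol and the second's by 0.0 kcal/mol: about the same step in both. The closing entry of each line also changes the standard state. Moving the standard state from 1 atm to 1 M leaves both free-energy barriers as they are: in each reaction one species goes in and one saddle point comes out.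

How do the two zero-point steps stand among other computed reactions of their own kind? Set against its own group, the first reaction's zero-point step, -4.1 kcal/mol, lies below the first tenth of the 5,363 computed reactions in which one molecule stays one: median -2.2 kcal/mol, first and last tenth -3.9 kcal/mol and -0.9 kcal/mol. Among the 1,588 computed reactions in which one molecule ends as more the zero-point step has a median of -4.2 kcal/mol and its first and last tenth at -6.1 kcal/mol and -2.3 kcal/mol: the second reaction's, -3.7 kcal/mol, lies between these two tenths. What of the gap between the two barriers? Across the kinds of energy, the first reaction's barrier less the second's is +2.6 kcal/mol in electronic energy and +2.4 kcal/mol in free energy (low modes after Grimme, 1 M): the gap moves by less than 1.0 kcal/mol. Is there a regularity among pairs like this one? In 73 of 100 pairs of this kind the zero-point step is the lower for the reaction whose molecule ends as more; in this pair the two steps are about the same.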